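What barrier does the step `CO[C:9](C[O:8][C:4](=O)O)=[CH2:5]>>CO[C:9]1([CH2:5][C:4](=O)O)C[O:8]1` have at two levels of theory, and what allowance does it leave for a next step of its class?

As drawn, C9 is an alkene carbon that carries a methoxy group, and its double bond runs to C5, a methylene end. The third neighbour of C9 is a methylene carbon, which bears O8. O8 links that carbon to C4, the carbonyl carbon of a carbonate group, and C4 also carries a hydroxy group. A carbon-carbon bond forms, a carbon-oxygen bond forms, a carbon-oxygen bond breaks and a carbon-carbon double bond becomes a single bond: this step and the other members of its class, steps that start from one molecule, taken from a public data set and computed anew, share this pattern of bonds. For the class it counts which bonds change and which of them share an atom, nothing else in the molecule; no member has more than 10 non-hydrogen atoms.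

In the reactant, C4 and C5 stand apart with no bond between them, and C9 and O8 are separated by the methylene carbon. C4-O8 breaks, and the carbonate carbon loses its link to O8. C4-C5 forms, and this new bond joins C4 to the methylene end. C9-O8 forms as well, while C9-C5 drops to a single bond. At the saddle point the reacting atoms C4, C5, C9 and O8 form a ring of four atoms. The product contains a new epoxide, a ring of three atoms made up of O8, C9 and the methylene carbon. C9 now bears the methoxy group and a side chain through C5, a methylene group attached to C4, and C4 is the carbon of a carboxylic acid group.

Electronic energies in the gas phase, barriers from the minimum at the reactant end of the path; both levels on geometries from B3LYP-D3(BJ)/def2-SVP. From M06-2X/def2-TZVP to ωB97M-V/def2-TZVP this step's barrier goes from 61.8 kcal/mol to 58.5 kcal/mol: by -3.3 kcal/mol. Its class, 125 steps computed alike, has a median of -2.7 kcal/mol for that change, with eight of ten from -3.8 kcal/mol to -1.8 kcal/mol: this step lies inside that span. What carries over to a next step computed alike is the barrier at M06-2X/def2-TZVP plus the class's median, with an allowance of 1.1 kcal/mol, as an estimate of the barrier at ωB97M-V/def2-TZVP: it held in eight of ten or more of these steps. If nothing is added, this step's barrier at M06-2X/def2-TZVP is 3.3 kcal/mol off the one at ωB97M-V/def2-TZVP; the class's median added gives a sum of 59.1 kcal/mol, 0.6 kcal/mol away: within the allowance. This step is one of the 125 steps counted.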